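Both reactions move the same group along the same carbon skeleton. In the hydrogen member, `C/[CH:5]=[CH:8]\[C:6](=[O:1])[O:7]N`, the aminooxy oxygen O7 is bonded to the carbonyl carbon C6, which carries O1 and is joined through C8 to the alkene carbon C5. In the product `C[C@@H:5]([O:7]N)[CH:8]=[C:6]=[O:1]`, O7 stands on C5 and the atoms C8, C6 and O1 make up a ketene unit. C5-O7 forms and C6-O7 breaks. C8-C5 drops to a single bond, and C6-C8 rises to a double bond. Four of the five labelled atoms, C5, C8, C6 and O7, form a ring at the transition state, and the bond C6-O1 lies outside that ring.

The amino member, `C/[CH:5]=[C:8](/N)[C:6](=[O:1])[O:7]N`, differs in one place only: C8 carries an amino group where the other member carries hydrogen. C8 itself makes and gives up no bond to O7. It is the ring atom between C5 and C6, and it takes part in the two carbon-carbon bonds whose order changes. Three questions are open. What does the amino group do to the barrier? How do the two bonds to O7 stand at each transition state? Where does the step end in energy?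

For the energies, what follows is electronic energy at ωB97M-V/def2-TZVP on geometries from B3LYP-D3(BJ)/def2-SVP in the gas phase wherever nothing else is named, with each barrier counted from the minimum at the reactant end of the path. On the barrier, the calculation finds that going from the hydrogen member to the amino member raises the barrier in electronic energy above the minimum at the reactant end of the path at ωB97M-V/def2-TZVP//B3LYP-D3(BJ)/def2-SVP in the gas phase by 4.4 kcal/mol, from 58.1 kcal/mol to 62.5 kcal/mol.

Now the transition states, taken one bond pair at a time. The substituent stands on C8, the neighbour of C6. The bond to ask about at this point is C6-O7, set against the new contact C5-O7. In the optimised structures, C6-O7 at the transition state of the hydrogen member, 1.65 Å, is shorter than C5-O7, 1.88 Å, and C6-O7 at the transition state of the amino member, 1.63 Å, is shorter than C5-O7, 1.86 Å.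

Distance alone does not tell how far a bond has changed; for that, bond orders are Wiberg bond orders in the IAO basis, at B3LYP-D3(BJ)/def2-SVP. By this measure, C5-O7 and C6-O7 are about equally far along at the transition state of the hydrogen member. As for the place of the saddle point along the path, the transition state is central in both members. Set side by side, the two members are about the same in the C5-O7 distance, the C6-O7 distance, the mean share of their change in bond order that the two forming and breaking bonds have made and the synchronicity, all at the transition state.

The end of the step remains. The amino group stays on C8 in `C[CH:5]([O:7]N)[C:8](N)=[C:6]=[O:1]`, where C8 is the terminal carbon of the ketene unit. For the two products relative to their reactants, the reaction energy in electronic energy between the minima at the two ends of the path at ωB97M-V/def2-TZVP//B3LYP-D3(BJ)/def2-SVP in the gas phase for the amino member, 29.7 kcal/mol, is higher than that for the hydrogen member, 21.1 kcal/mol.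

The barriers can also be read at the level of the geometries themselves. The hydrogen member has a 56.6 kcal/mol barrier in electronic energy above the minimum at the reactant end of the path at B3LYP-D3(BJ)/def2-SVP in the gas phase for the hydrogen member. The amino member has a 61.6 kcal/mol barrier in electronic energy above the minimum at the reactant end of the path at B3LYP-D3(BJ)/def2-SVP in the gas phase for the amino member.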